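Take the step as drawn, `C[Si](C)(C)[C@@H:7]1[C:9](=O)[CH:8]=[C:6]1c1ncco1>>C[Si](C)(C)/[CH:7]=[C:6](/c1ncco1)[CH:8]=[C:9]=O`, and begin with the groups on the labelled carbons. What do you see on C7? A trimethylsilyl group and one hydrogen, and C7 is the saturated carbon of the ring. Its neighbour C9 is the carbonyl carbon, with its oxygen doubly bonded. On the other side of C7 you find C6, which carries the oxazole ring, attached through the oxazole carbon that stands between that ring's nitrogen and oxygen. C8 bears one hydrogen and shares the carbon-carbon double bond of the ring with C6. Now walk round the ring: C7, C9, C8, C6 and back to C7. Drawn without labels, that is a four-membered ring holding a ketone and an alkene, a cyclobutenone.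

Now read across the arrow. What has gone on the right? C7 and C9 stand apart there, so C9-C7 breaks and the ring opens. What happens to the other ring bonds? C9-C8 rises to a double bond, and C9 ends up with two double bonds, one to oxygen and one to C8: that end is a ketene. C6-C7 rises to a double bond as well. C8-C6 drops to a single bond. Count them, and you have one bond that breaks, none that forms between atoms that were apart, and three that change order. The trimethylsilyl group stays on C7, the oxazole ring stays on C6, and the carbonyl oxygen stays on C9. One molecule goes in and one comes out, with every atom kept, so the product is an isomer of the reactant: an open chain with the ketene at one end and the silyl-bearing carbon at the other.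

How high is the pass between these two structures?

Energies are electronic, at B3LYP-D3(BJ)/def2-SVP; the barrier is counted from the minimum at the reactant end of the path; each number in a solvent rests on single points at the gas-phase geometries and is set against the gas phase; 0.5 kcal/mol or less counts as about the same. For this ring opening the calculation finds a barrier of 23.2 kcal/mol in the gas phase. With the conductor-like model, acetonitrile raises the barrier by 1.0 kcal/mol; toluene raises it by 0.5 kcal/mol: the second counts as about the same as in the gas phase. With SMD, acetonitrile raises the barrier by 1.2 kcal/mol; toluene raises it by 1.0 kcal/mol. Which of the two continuum models is used, the conductor-like one or SMD, moves the barrier by no more than 0.5 kcal/mol for either solvent. By charge is meant the IAO charge. The labelled atoms are the ring carbons C6, C7, C8 and C9 as drawn in the reactant; C9-C7 breaks, C9-C8 and C6-C7 rise to double bonds, and C8-C6 drops to a single bond. At the transition state the labelled atoms bear 0.19 e more charge, signs aside, than at the reactant end of the path. In every 100 steps computed alike whose labelled atoms bear over 0.10 e more charge, signs aside, at the transition state, acetonitrile in the conductor-like model lowers the barrier in 62, raises it in 17 and leaves it about the same in 21: this step belongs to the 17 with the higher barrier; in SMD acetonitrile raises this step's barrier.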